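Take one pair of starting structures, the diene `COC/[CH:3]=[CH:7]/[CH:6]=[CH2:2]` and the dienophile `O=C/[CH:4]=[CH:8]/Cl`, and ask what can differ between the paths that leave from them. Look at the diene: its two ends are C2 and C3, and C3 carries the methoxymethyl group. Now the dienophile: C4 carries the formyl group and C8 carries the chlorine. A ring of six atoms has to close, and you can pair these ends in two ways. In the meta orientation C2-C4 and C3-C8 form, as in `COC/[CH:3]=[CH:7]/[CH:6]=[CH2:2].O=C/[CH:4]=[CH:8]/Cl>>COC[C@H:3]1[CH:7]=[CH:6][CH2:2][C@@H:4](C=O)[C@@H:8]1Cl`. In the ortho orientation C2-C8 and C3-C4 form, as in `COC/[CH:3]=[CH:7]/[CH:6]=[CH2:2].O=C/[CH:4]=[CH:8]/Cl>>COC[C@H:3]1[CH:7]=[CH:6][CH2:2][C@H:8](Cl)[C@H:4]1C=O`. Each orientation then goes by two names, endo and exo, and that gives you four paths: endo meta, endo ortho, exo ortho and exo meta. C6-C7 rises to a double bond in every path, and C2-C6, C7-C3 and C4-C8 each drops to a single bond.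

So what is open? How far have the new bonds come at each transition state? How high is each barrier? And what tells the four transition states apart? Before we walk the paths, one definition: by bond order is meant the Wiberg bond order in the IAO basis, at B3LYP-D3(BJ)/def2-SVP.

Start with the endo meta path, where C2 meets C4 and C3 meets C8. Its saddle point has C2-C4 at 2.35 Å and C3-C8 at 2.15 Å at the transition state of the endo meta path, and on average the two forming bonds stand at 35% of their change in bond order. How high does that stand? The level is ωB97M-V/def2-TZVP//B3LYP-D3(BJ)/def2-SVP in the gas phase and the energies are given in electronic energy, unless something else is named; a barrier is counted from the separated molecules. This path has a 16.1 kcal/mol barrier in electronic energy above the separated molecules at ωB97M-V/def2-TZVP//B3LYP-D3(BJ)/def2-SVP in the gas phase on the endo meta path.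

Now switch the pairing, and C2 meets C8 while C3 meets C4. The calculation has C2-C8 at 2.09 Å and C3-C4 at 2.45 Å at the transition state of the endo ortho path, and on average the two forming bonds stand at 35% of their change in bond order. This path shows a 15.8 kcal/mol barrier in electronic energy above the separated molecules at ωB97M-V/def2-TZVP//B3LYP-D3(BJ)/def2-SVP in the gas phase on the endo ortho path.

Keep that pairing and change the name. The optimised structure has C2-C8 at 2.09 Å and C3-C4 at 2.50 Å at the transition state of the exo ortho path, and on average the two forming bonds stand at 34% of their change in bond order. Here you meet a 17.9 kcal/mol barrier in electronic energy above the separated molecules at ωB97M-V/def2-TZVP//B3LYP-D3(BJ)/def2-SVP in the gas phase on the exo ortho path.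

That leaves the one remaining combination, the meta pairing under the other name. In the computed structure you find C2-C4 at 2.44 Å and C3-C8 at 2.08 Å at the transition state of the exo meta path, and on average the two forming bonds stand at 36% of their change in bond order. This path comes to a 16.9 kcal/mol barrier in electronic energy above the separated molecules at ωB97M-V/def2-TZVP//B3LYP-D3(BJ)/def2-SVP in the gas phase on the exo meta path.

Now put the barriers side by side. What about the two endo paths? The barrier in electronic energy above the separated molecules at ωB97M-V/def2-TZVP//B3LYP-D3(BJ)/def2-SVP in the gas phase of the endo meta path and that of the endo ortho path lie 0.3 kcal/mol apart, which counts as about the same. For the verdict, the endo ortho path and the endo meta path lie too close to name a winner. And the exo paths? From the exo ortho path to the endo ortho path the barrier in electronic energy above the separated molecules at ωB97M-V/def2-TZVP//B3LYP-D3(BJ)/def2-SVP in the gas phase goes down by 2.1 kcal/mol, from 17.9 kcal/mol to 15.8 kcal/mol. From the exo meta path to the endo ortho path the barrier in electronic energy above the separated molecules at ωB97M-V/def2-TZVP//B3LYP-D3(BJ)/def2-SVP in the gas phase goes down by 1.1 kcal/mol, from 16.9 kcal/mol to 15.8 kcal/mol. Across the four you have a range of 2.1 kcal/mol between the lowest and the highest value of the barrier in electronic energy above the separated molecules at ωB97M-V/def2-TZVP//B3LYP-D3(BJ)/def2-SVP in the gas phase in the series.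

What tells the transition states apart? Where do they stand along the path? The transition state is early in all four paths. Which of the two new bonds has come further? Take the ortho pairing: at the transition state of the endo ortho path, C3-C4 is less advanced than C2-C8, and C2-C8 is further along than C3-C4 at the transition state of the exo ortho path. Turn to the meta pairing: at the transition state of the exo meta path, C2-C4 is less advanced than C3-C8. For its endo partner you have the lengths: C2-C4 at the transition state of the endo meta path, 2.35 Å, is longer than C3-C8, 2.15 Å. How evenly do the two bonds form? You read a synchronicity of 0.81 at the transition state of the endo meta path beside a synchronicity of 0.71 at the transition state of the endo ortho path. Next to them stand a synchronicity of 0.73 at the transition state of the exo ortho path and a synchronicity of 0.78 at the transition state of the exo meta path.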